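I begin with the drawing. `O=C(Nc1ccc(-c2ccccc2)cn1)[CH2:7][n:10]1nn[c:5](-[c:11]2ccnc[cH:3]2)[c:2]1-[c:9]1[c:1]([CH3:6])ccc[cH:8]1` I enter at the far end, at the phenyl ring. It sits on a pyridine ring. The carbon beside that ring's nitrogen carries an amide nitrogen. From the carbonyl carbon, a single carbon leads me into a triazole ring at N10. Its neighbour C2 holds C9 of a benzene ring. My moving part is C9-C2. The step is the passage of two linked aromatic rings through one plane. Next to the axis, C5 bears an aryl ring, N10 bears a methylene carbon, C1 bears a methyl group and C8 bears a hydrogen. Going through the plane brings C1 past N10 and C8 past C5.

The forecaster read the moving part as a biaryl with groups on most ortho positions, eased by the way a five-membered ring splays its substituents outward. It reasoned that at the outset neither ring could gain useful overlap without a steric cost, and that the methyl pushed hard, so it stood the benzene ring nearly perpendicular to the triazole, tilted a little by residual overlap and weak contacts with the side chain. At the top, with the rings in one plane, it saw the methyl on C1 driven into the methylene on N10 as the worst contact, while H8 on C8 pressed against the pyridine ring on C5. It allowed the pyridine to turn further out of the plane, the methylene to swing its amide arm upward, the angles at C2 and C9 to open and the rings to buckle. These relaxations, it judged, softened the contacts without removing them, and regained conjugation offered only a small offset. It therefore committed to a substantial barrier, below that of a comparable six-membered biaryl.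

Behind energies and structures stands OrbMol v2 (a neural network potential). How far does the ring turn? At the top the twist about C9-C2 comes to 7°; it is about 85° at the outset and about 70° at the finish. On the twist at the start the forecaster named 75°, which is about 10° too narrow. Where does the torsion land? At the top the torsion C1-C9-C2-C5 comes to -176°. Which contacts tighten? Where C1 passes N10, H6···H7 closes to 1.91 Å at the top. At the top, where C8 meets C5, H8···C11 is down to 2.17 Å. How does the angle at C2 respond? At the top the angle C9-C2-C5 comes to 127°; it is 135° at the outset and 134° at the finish. Does the pyridine ring stay still? The group joined through C5-C11 turns as well. The potential was fitted to ωB97M-V with def2-TZVPD.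

Now I turn to the energies. The scale is gas-phase electronic energy, from the first minimum, unless noted. I find a barrier of 22.7 kcal/mol in electronic energy. The barrier is that of a single initial conformer. On the barrier in electronic energy the forecaster gave 16.0 kcal/mol, which is 6.7 kcal/mol too low. With thermal terms added, I get a barrier of 24.9 kcal/mol in free energy at 298 K, low modes after Grimme. Do the two ends differ? The end minus the start is 0.4 kcal/mol in electronic energy, too little to call one the lower. In free energy at 298 K the end lies at 0.5 kcal/mol against the start. Only this passage was computed, not the one that brings C1 past C5.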